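Let us put on the board what the forecaster could see, and what it could not. It had the two drawn structures, the two bonds that change, the method and the medium. It had no energy, no length and no charge from the calculation. The drawings are `CC(C)(C)[O-:6]` and `COC[CH2:1][Br:4]`, and partner A is `CC(C)(C)[O-:6]`, which bears O6, and partner B is `COC[CH2:1][Br:4]`, which bears C1 and Br4. O6 is an alkoxide oxygen with a formal negative charge, bonded to a carbon that bears three methyl groups. C1 is a methylene carbon bonded to Br4 on one side and to a second methylene on the other, and that second methylene is bonded to a methoxy oxygen. O6-C1 forms, C1-Br4 breaks, and Br4 leaves as bromide.

Now the reasoning. The forecaster pictured a substitution in which O6 would come in opposite Br4. It reasoned that a strongly basic alkoxide would make the barrier easy to cross. Against that, the forecaster thought the three methyl groups around O6 would get in the way of the approach to C1 and push the barrier up. The methoxy oxygen one carbon further along was expected to have two small effects on C1, and the forecaster judged that they would cancel. It reasoned that the polar medium would steady the compact alkoxide more than the spread-out charge at the saddle point, so the barrier should not come out very small. For the geometry, the forecaster argued that C1-Br4 would have to stretch a good deal at the saddle point. The forecaster thought O6-C1 would still be long there, since a strong nucleophile and a good leaving group should let the system cross early in the bonding. It judged that both partial bonds would be extended by like fractions, and it concluded that the transition state would be central.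

We turn to the optimised structures, geometry before energy. On the way from reactant to product, the path runs in one stage. We take the new bond as our starting question, and the saddle point has O6-C1 measuring 2.35 Å at the transition state, against O6-C1 measuring 1.42 Å at the product end of the path. The blind forecast of 2.12 Å for O6-C1 at the transition state was 0.23 Å too short. For the leaving group we compare two points on the path, namely C1-Br4 measuring 1.98 Å at the reactant end of the path and C1-Br4 measuring 2.31 Å at the transition state. On that stretch, the forecast of 2.40 Å for C1-Br4 was 0.09 Å too long, which counts as a hit. The three reacting atoms make an angle O6-C1-Br4 of 165° at the transition state.

How far has the bonding come at this point? A word on definitions before we answer: bond orders are Wiberg bond orders in the IAO basis and charges are IAO charges, at B3LYP-D3(BJ)/ma-def2-SVP (with p functions on hydrogen). In the calculation, O6-C1 has covered 24% of the way to its product bond order at the transition state, and C1-Br4 has covered 37% of the way to its product bond order. Averaging over the pair, the two forming and breaking bonds have made 30% of their change in bond order on average. As for where the saddle point lies, the blind forecast that the transition state would be central does not hold: the transition state is early.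

The charges can be read in pairs. O6 carries a charge of -1.02 e on O6 at the reactant end of the path and a charge of -0.85 e on O6 at the transition state. Br4 carries a charge of -0.14 e on Br4 at the reactant end of the path and a charge of -0.51 e on Br4 at the transition state.

That leaves the energies, and we fix the convention: energies are given in electronic energy at ωB97M-V/def2-TZVP//B3LYP-D3(BJ)/ma-def2-SVP (with p functions on hydrogen) in a conductor-like polarizable continuum model of acetonitrile, unless something else is named, and a barrier is counted from the complex of the two partners; the geometries were optimised in that medium too. What does it cost each partner to reach its shape at the saddle point? Here the electronic distortion energy of partner B at B3LYP-D3(BJ)/ma-def2-SVP (with p functions on hydrogen) in a conductor-like polarizable continuum model of acetonitrile, 11.2 kcal/mol, is larger than that of partner A, 0.1 kcal/mol. Set against this cost is an electronic interaction energy of -7.0 kcal/mol between the two distorted partners at the transition state at B3LYP-D3(BJ)/ma-def2-SVP (with p functions on hydrogen) in a conductor-like polarizable continuum model of acetonitrile. Between the two ends we find a -52.1 kcal/mol reaction energy in electronic energy between the minima at the two ends of the path at ωB97M-V/def2-TZVP//B3LYP-D3(BJ)/ma-def2-SVP (with p functions on hydrogen) in a conductor-like polarizable continuum model of acetonitrile. The climb itself comes out as an 8.4 kcal/mol barrier in electronic energy above the complex of the two partners at ωB97M-V/def2-TZVP//B3LYP-D3(BJ)/ma-def2-SVP (with p functions on hydrogen) in a conductor-like polarizable continuum model of acetonitrile. The blind forecast of 18.0 kcal/mol for the barrier in electronic energy above the complex of the two partners at ωB97M-V/def2-TZVP//B3LYP-D3(BJ)/ma-def2-SVP (with p functions on hydrogen) in a conductor-like polarizable continuum model of acetonitrile was 9.6 kcal/mol too high.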